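I start with the bonds, so I write the step down as drawn: `O=C(C(F)(F)F)/[CH:1]=[S+:2]/[O-:8].C[C:5]#[C:6]Br>>C[C:5]1=[C:6](Br)[C@@H:1](C(=O)C(F)(F)F)[S:2][O:8]1`. C1-C6 has to form. O8-C5 has to form. Those are the two new bonds, and both stand in this one arrow. C1-S2 is drawn double on the left and drops to a single bond on the right. C6-C5 is drawn triple on the left and double on the right.

As drawn, from left to right, this step is a 1,3-dipolar cycloaddition of a sulfine (a thiocarbonyl oxide) to an alkyne. This sulfine has two forms, and this step starts from the one with the larger group on carbon across from the oxygen; its barrier and reaction energy count from that form alone.

Now I read the atoms one at a time. C1 carries one hydrogen and the carbonyl group, and the carbonyl carbon carries the trifluoromethyl group. S2 is bonded to both C1 and O8. As drawn, S2 bears the positive charge and O8 the negative one. On the alkyne, C5 carries the methyl group and C6 carries the bromine. So C1 must reach C6, and O8 must reach C5. I count round the new ring: C1, S2, O8, C5, C6. That makes five atoms. The bromine stays on C6, the methyl group stays on C5, and the carbonyl group stays on C1. In the ring as drawn, S2 and O8 carry no formal charge. The carbonyl oxygen and the trifluoromethyl group take part in no drawn change.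

Next I fix my terms for the numbers. The level is B3LYP-D3(BJ)/def2-SVP in the gas phase, the energies are given in electronic energy and a barrier is counted from the complex of the two partners, unless something else is named. The bond orders are of Wiberg's kind, in the IAO basis.

I look at C1 and C6, then at O8 and C5. Once 2% of the stretch of the path in which the bonds change lies behind, the electronic energy at B3LYP-D3(BJ)/def2-SVP in the gas phase has come to 12.1 kcal/mol above the complex of the two partners; C1-C6 measures 2.66 Å (bond order 0.06), O8-C5 measures 2.52 Å (0.06).

Where does the transition state lie? 35% of the stretch of the path in which the bonds change lies before the transition state. Is that early or late? Early or late is judged here by the bond orders: on average the two forming bonds have come 28% of their way at the transition state (early under 40%, late over 60%), which makes it early; the place on the way, in per cent of the stretch, is a second measure. The path has a single stage.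

I note the shape at the saddle point. The reacting atoms form a ring of five atoms there. The carbonyl group on C1 is s-trans: its oxygen is on the side of its bond to C1 away from the double bond C1-S2.

How high is that transition state? The calculation finds a barrier that comes to 19.8 kcal/mol above the complex of the two partners, in electronic energy at B3LYP-D3(BJ)/def2-SVP in the gas phase. Beside it stands a barrier that comes to 26.6 kcal/mol above the complex of the two partners, in electronic energy at ωB97M-V/def2-TZVP//B3LYP-D3(BJ)/def2-SVP in the gas phase.

I commit to that and turn back to the two new bonds, C1-C6 and O8-C5. Once 97% of the stretch of the path in which the bonds change lies behind, the electronic energy at B3LYP-D3(BJ)/def2-SVP in the gas phase has come to 37.8 kcal/mol below the complex of the two partners; C1-C6 measures 1.58 Å (bond order 0.96), O8-C5 measures 1.43 Å (0.99). The point at 97% of that stretch is not the path's end: its energy stands 20.7 kcal/mol above the minimum at the product end of the path. The whole path has a reaction energy that comes to -58.5 kcal/mol between the minima at the two ends of the path, in electronic energy at B3LYP-D3(BJ)/def2-SVP in the gas phase. A basis as small as def2-SVP describes oxidised sulfur poorly. On the same geometries the more reliable ωB97M-V/def2-TZVP gives this step a reaction energy of -52.5 kcal/mol.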